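The groups at the reacting atoms can be read off the reaction as drawn: `OC/[CH:7]=[CH:2]/COC/[CH:5]=[CH:1]/[CH:8]=[CH2:4]>>OC[C@@H:7]1[CH2:4][CH:8]=[CH:1][C@@H:5]2COC[C@H:2]21`. As drawn, from left to right, this step is an intramolecular Diels-Alder reaction.

The reactant is one open chain with an ether oxygen in it and three carbon-carbon double bonds. At one end of the chain stands the terminal methylene carbon C4, which is double-bonded to C8. C8 is joined by a single bond to C1, and C1 is double-bonded to C5, so C5, C1, C8 and C4 make up a conjugated diene. C1 and C8 each bear one hydrogen and no other group. C5 carries one hydrogen and a methylene group, and that methylene is bonded to the ether oxygen. The oxygen's other bond goes to another methylene group, which is attached to C2. C2 carries one hydrogen and is double-bonded to C7, and C7 carries one hydrogen and a hydroxymethyl group. A tether of three atoms, methylene, oxygen and methylene, therefore links C5 to C2. No oxygen is bonded directly to any of the six reacting carbons.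

Two bonds form: C4-C7 joins the methylene end of the diene to the carbon with the hydroxymethyl group, and C5-C2 joins the two carbons that carry the tether. Of the three drawn double bonds, C4-C8 drops to a single bond, C1-C5 drops to a single bond and C7-C2 drops to a single bond, while C8-C1 rises to a double bond. The product has a new six-membered carbocycle and a new five-membered ring containing the ether oxygen, and the two rings share the new bond C5-C2. In it C4 is a ring methylene, C8 and C1 are the alkene carbons with one hydrogen each, and C7, C5 and C2 are stereocentres as drawn.

B3LYP-D3(BJ)/def2-SVP for energies, geometries and harmonic frequencies alike, an ideal gas at 298.15 K and 1 atm; in this class one molecule passes through the saddle point, and barriers count from the reactant at its lowest located minimum. From electronic to Gibbs free energy a barrier adds three changes: zero-point energy, thermal enthalpy, and entropy times minus the temperature. In electronic energy 22.9 kcal/mol, in free energy 26.9 kcal/mol: this reaction's correction comes to +4.0 kcal/mol. By itself the entropy term is +4.4 kcal/mol: on one molecule's way to the saddle point, translation and nearly all rotation stay as they were. Four in five of 338 counted reactions of the class show a correction from +2.8 kcal/mol to +5.1 kcal/mol, median +4.1 kcal/mol; here it lies inside that range. What to try on a further reaction of the class: add 4.1 kcal/mol, allow a margin of 1.3 kcal/mol; at least four cases in five stayed inside that. 22.9 kcal/mol plus 4.1 kcal/mol makes 27.0 kcal/mol; computed: 26.9 kcal/mol; the gap, 0.1 kcal/mol, lies inside the margin.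

How often such an estimate holds was counted on some computed cases of the class; for further cases it may hold less often.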